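Let us start with the bonds, and with the step on the board: `C[c:8]1o[c:2](C)[cH:3][cH:7]1.COCC[CH:9]=[O:4]>>COCC[C@@H:9]1[C@@:8]2(C)O[C@:2](C)([CH:3]=[CH:7]2)[O:4]1`. Two bonds have to form, C8-C9 and C2-O4. Now look at the partners. In `C[c:8]1[cH:7][cH:3][c:2](C)o1` the five-membered ring holds one oxygen, flanked by C8 and C2, and each of these two carbons carries a methyl group. In `COCC[CH:9]=[O:4]` the carbonyl carbon C9 carries the methoxyethyl chain and one hydrogen, and O4 is its oxygen.

What gets undone, as we draw it, are double bonds. C9-O4 drops to a single bond. C8-C7 drops to a single bond, and so does C3-C2. C7-C3 rises to a double bond. On the right-hand side, `COCC[C@H:9]1[O:4][C@@:2]2(C)[CH:3]=[CH:7][C@:8]1(C)O2`, the old ring oxygen is still joined to C8 and to C2. C2 now holds O4 as well, and C8 holds C9.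

The step drawn here, read from left to right, is a hetero-Diels-Alder reaction of a diene with a heterodienophile.

Now we turn to the calculation. The saddle point of this step and the minima on both sides were optimised at B3LYP-D3(BJ)/def2-SVP, and every other level we use is a single point on those structures. At the saddle point the reacting atoms form a ring of six atoms, and its shape is endo. We have three questions for the board. How high does that saddle point lie above the two molecules? What do the other levels give for the same structures? And what does the step cost or return from end to end?

Unless the sentence names something else, read every energy as electronic energy at B3LYP-D3(BJ)/def2-SVP in the gas phase and every barrier as measured from the separated molecules.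

For the structures as optimised, the calculation gives a barrier of 21.9 kcal/mol at B3LYP-D3(BJ)/def2-SVP in the gas phase, in electronic energy, above the separated molecules. We start a column with that entry. A single point on the same structures yields a barrier of 18.5 kcal/mol at PBE0-D3(BJ)/def2-SVP//B3LYP-D3(BJ)/def2-SVP in the gas phase, in electronic energy, above the separated molecules. The next line of the column carries a barrier of 21.5 kcal/mol at M06-2X/6-31G(d)//B3LYP-D3(BJ)/def2-SVP in the gas phase, in electronic energy, above the separated molecules. The closing line holds a barrier of 25.7 kcal/mol at ωB97X-D/def2-TZVP//B3LYP-D3(BJ)/def2-SVP in the gas phase, in electronic energy, above the separated molecules.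

Now the two ends of the step, in a second column, in the same order. We open it with a reaction energy of 2.9 kcal/mol at B3LYP-D3(BJ)/def2-SVP in the gas phase, in electronic energy, between the separate, relaxed molecules of the two sides. Beside that entry we write a reaction energy of -4.2 kcal/mol at PBE0-D3(BJ)/def2-SVP//B3LYP-D3(BJ)/def2-SVP in the gas phase, in electronic energy, between the separate, relaxed molecules of the two sides. Then comes a reaction energy of -4.2 kcal/mol at M06-2X/6-31G(d)//B3LYP-D3(BJ)/def2-SVP in the gas phase, in electronic energy, between the separate, relaxed molecules of the two sides. The column closes with a reaction energy of 3.0 kcal/mol at ωB97X-D/def2-TZVP//B3LYP-D3(BJ)/def2-SVP in the gas phase, in electronic energy, between the separate, relaxed molecules of the two sides.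

Back to the barriers, for the shifts, each held against the level of the geometry and taken in the order of our first column. On the second line, in electronic energy in the gas phase, the change from B3LYP-D3(BJ)/def2-SVP to PBE0-D3(BJ)/def2-SVP//B3LYP-D3(BJ)/def2-SVP lowers the barrier, counted from the separated molecules, by 3.4 kcal/mol. On the third line, in electronic energy in the gas phase, the change from B3LYP-D3(BJ)/def2-SVP to M06-2X/6-31G(d)//B3LYP-D3(BJ)/def2-SVP moves the barrier, counted from the separated molecules, by 0.4 kcal/mol: the two values count as about the same. On the closing line, in electronic energy in the gas phase, the change from B3LYP-D3(BJ)/def2-SVP to ωB97X-D/def2-TZVP//B3LYP-D3(BJ)/def2-SVP raises the barrier, counted from the separated molecules, by 3.8 kcal/mol.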